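Notes to self on the ring closure of `[CH2:6]=[CH:3]/[CH:9]=[CH:2]\[CH:5]=[CH:1]\N(C)C` to `CN(C)[C@H:1]1[CH:5]=[CH:2][CH:9]=[CH:3][CH2:6]1`. Start with what the drawing shows. The chain has six carbons in a row, C1, C5, C2, C9, C3, C6, with three double bonds drawn at C5-C1, C9-C2 and C6-C3. C1 carries the dimethylamino group and one hydrogen. C6 is a plain methylene end. The middle double bond is drawn cis, the one next to nitrogen trans. In the product a six-membered ring is drawn, and C1 has become a stereocentre that still bears the nitrogen.

The bookkeeping, with labels: `CN(C)/[CH:1]=[CH:5]/[CH:2]=[CH:9]\[CH:3]=[CH2:6]>>CN(C)[C@@H:1]1[CH2:6][CH:3]=[CH:9][CH:2]=[CH:5]1`. C6-C1 forms and is the only new bond. C3-C9 rises to a double bond, and C2-C5 rises to a double bond. C6-C3 drops to a single bond, C9-C2 drops to a single bond, C5-C1 drops to a single bond. Nothing breaks outright.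

What would one expect with no numbers at hand? The forecaster reasoned that this is a thermal pericyclic closure of six pi electrons. It reasoned that the shifting of the pi bonds is tied to the meeting of the two chain ends, so no intermediate should appear and the path should run as a single event. The forecaster thought the cis middle double bond already suits closure, so no isomerisation step would be needed. On the height, the forecaster argued that the amino group on C1 pushes electron density through the chain and should take something off the barrier of the unsubstituted parent. On the position, the forecaster assumed a product lying below the reactant and a C6-C1 distance still long at the saddle point, so the transition state was expected to be early.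

Now the calculation. Two conventions: unless something else is named, an energy here is an electronic energy at B3LYP-D3(BJ)/def2-SVP in the gas phase, and a barrier is counted from the minimum at the reactant end of the path; by bond order is meant the Wiberg bond order in the IAO basis.

The thing to watch is the gap between the methylene end and the nitrogen-bearing carbon. At the start of the stretch: 2% into the stretch of the path in which the bonds change, the electronic energy at B3LYP-D3(BJ)/def2-SVP in the gas phase stands at 12.4 kcal/mol above the minimum at the reactant end of the path; C6-C1 is 2.80 Å long (bond order 0.08).

Next look at the same contact in the middle of the stretch: 50% into that stretch the energy stands at 18.8 kcal/mol; C6-C1 is 2.26 Å long (bond order 0.42).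

Where is the top? In the calculation the transition state lies at 45% of the stretch of the path in which the bonds change. The blind forecast that the transition state would be early holds: judged by how far the bond changes have come, the transition state is early.

As to the shape of the profile, the forecast that the path would run in one stage holds: the path has a single stage.

How high is the climb? The path's own level has a 19.0 kcal/mol barrier in electronic energy above the minimum at the reactant end of the path at B3LYP-D3(BJ)/def2-SVP in the gas phase. A single point on the same geometry yields a 20.4 kcal/mol barrier in electronic energy above the minimum at the reactant end of the path at ωB97M-V/def2-TZVP//B3LYP-D3(BJ)/def2-SVP in the gas phase. On the height, the blind forecast of 26.0 kcal/mol for the barrier in electronic energy above the minimum at the reactant end of the path at B3LYP-D3(BJ)/def2-SVP in the gas phase lies 7.0 kcal/mol over the calculated value.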